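Let us put the step on the board and read it slowly: `C1[NH+:6](CCC1)[C@@]([O-:10])(c1[nH]nc(C)c1Cc1c(cccc1)-c1ccc(cc1)F)OCC(F)(F)F.c1[c:3](=[O:5])[nH:4]ccc1>>C1[N:6]([C@]([OH:10])(OCC(F)(F)F)c2c(Cc3c(-c4ccc(cc4)F)cccc3)c(C)n[nH]2)CCC1.c1[c:3]([OH:5])[n:4]ccc1`. On the left, the substrate has one carbon that bears four groups: O10 with its negative charge, N6 with its positive charge and H6, a trifluoroethoxy group, and a pyrazole ring. N6 is a member of a saturated ring. Beside the substrate stands the pyridone, where N4 carries H4 and is bonded to C3, and C3 carries O5 as a carbonyl oxygen. On the right, the former H4 sits on O10 and the former H6 sits on O5, while N6 and O10 carry no charge and N4 carries no hydrogen. So two bonds form, O10-H4 and H6-O5, and two break, N6-H6 and N4-H4, all in the same step.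

What happens here is a proton relay by way of 2-pyridone which converts a zwitterionic tetrahedral adduct into the neutral form.

We will want bond orders as well as lengths, and bond orders are Wiberg values, taken from GFN2-xTB.

Which of the two breaking bonds has stretched further at the saddle point? For comparison we have N6-H6 measuring 1.04 Å at the reactant end and N4-H4 measuring 1.05 Å at the path's reactant end. N4-H4 in the transition structure, 1.34 Å, is longer than N6-H6, 1.10 Å.

And which of the two new bonds stands closer to its final length? Here we have O10-H4 at 0.99 Å at the path's product end and H6-O5 measuring 1.00 Å at the product end of the path. H6-O5 in the transition state, 1.49 Å, is longer than O10-H4, 1.15 Å.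

What do the bond orders say about each hydrogen? Around H4 the calculation returns an N4-H4 bond order of 0.37 at the saddle point and an O10-H4 bond order of 0.50. Around H6 it has an N6-H6 bond order of 0.70 and an H6-O5 bond order of 0.19.

Then there is the carbonyl bond of the pyridone, drawn double on the left and single on the right. What does it look like between those two drawings? The computed structure shows an O5-C3 bond order of 1.37.

Now the energies: how large is the barrier, and where does the step finish? Barriers start from the starting minimum, in gas-phase free energy (Grimme's treatment of low modes, 1 atm and 298 K), unless noted; at the reactant end the molecules lie together as one complex. Behind the coordinates and energies stands OrbMol v2, a neural network potential.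

For this step we have a barrier that comes to 1.2 kcal/mol. The path was traced from one starting conformer.

Beside it stands a -1.1 kcal/mol reaction energy between the path's two minima, the products staying together as one complex. The potential approximates ωB97M-V in def2-TZVPD. The energy of the saddle point was lowered by three tenths of a kcal/mol, to agree with DFT on similar steps.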